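Which groups sit on the reacting atoms can be read off the drawing: `[CH:4]#[N+:6][NH-:8].c1cncc([C:3]#[CH:7])c1>>c1cncc(-[c:3]2[cH:4][n:6][nH:8][cH:7]2)c1`.

As drawn, from left to right, this step is a 1,3-dipolar cycloaddition of a nitrile imine to an alkyne.

What stands on the left? The nitrile imine `[CH:4]#[N+:6][NH-:8]` is a chain of three heavy atoms, C4, N6 and N8, with a triple bond C4-N6, a formal positive charge on N6 and a formal negative charge on N8. C4 and N8 each carry one hydrogen and no other substituent. The alkyne `[CH:7]#[C:3]c1cccnc1` is a pyridine ring bearing an ethynyl group. C3 is the alkyne carbon bonded to that ring, and C7 is the terminal alkyne carbon, with one hydrogen. One ring carbon lies between the ring nitrogen and the ring carbon that holds the ethynyl group.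

What stands on the right? The product `c1cncc(-[c:3]2[cH:4][n:6][nH:8][cH:7]2)c1` is a single neutral molecule, a pyrazole linked through C3 to the pyridine ring. Its five ring atoms are C3, C4, N6, N8 and C7, and neither N6 nor N8 bears a formal charge.

Which bonds are new, and which are gone? Two bonds form: C4-C3 joins the carbon end of the nitrile imine to the substituted alkyne carbon, and N8-C7 joins its nitrogen end to the terminal alkyne carbon. No bond breaks as drawn: C4-N6 and C3-C7, triple bonds on the left, are ring bonds of the pyrazole on the right.

Both reaction energies are taken between the separate, relaxed molecules of the two sides, the reactant side's energy being taken off the product side's; the geometries, the harmonic frequencies and the energies all come from one level, B3LYP-D3(BJ)/def2-SVP in the gas phase; in this class two molecules become one; each species counts as an ideal gas at 1 atm, 298.15 K.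

This step's reaction energy: -109.6 kcal/mol in electronic energy, -90.1 kcal/mol in free energy; the correction is +19.5 kcal/mol.

Two molecules end as one, so free motion has turned into vibration: the entropy term alone comes to +14.1 kcal/mol; beside the entropy term stands +5.4 kcal/mol of zero-point energy and thermal enthalpy.

Across all classes, over 22,021 computed steps in which two molecules become one (none larger than 28 non-hydrogen atoms), +18.1 kcal/mol is the median correction, and from +16.1 kcal/mol to +19.7 kcal/mol lie four in five; for a step whose class is not counted, that gives: electronic reaction energy plus 18.1 kcal/mol, margin 2.0 kcal/mol. The margin is too narrow for some kinds of joining, though, whose correction is only about 15 kcal/mol.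

Narrowed to this class (384 counted steps) the median correction is +20.0 kcal/mol and four in five fall between +18.5 kcal/mol and +21.5 kcal/mol; the step told here stands inside that range.

To estimate the reaction energy in free energy of a further step of this class, add 20.0 kcal/mol to its electronic reaction energy and allow 1.5 kcal/mol, that range's farthest reach from its median; both margins are on the correction between the two kinds of energy, neither on the level's own error.

On this step the coarser rule gives -91.5 kcal/mol against -90.1 kcal/mol computed: 1.4 kcal/mol apart, inside the coarser rule's margin of 2.0 kcal/mol.

The class's rule yields -109.6 kcal/mol plus 20.0 kcal/mol, that is -89.6 kcal/mol, and leaves 0.5 kcal/mol to the computed -90.1 kcal/mol: inside the class's margin of 1.5 kcal/mol; on this step the class's rule is the closer of the two.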